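`[CH2:2]=[S+:1][O-:8].C=CC(=O)[CH:4]=[CH2:5]`

What happens along the path when this sulfine adds to one of the two double bonds of the ketone, and how high is the barrier?

Let us begin with the ring of five atoms in which the bonds change: C2, S1, O8, C5 and C4, in the reaction as drawn, `[CH2:2]=[S+:1][O-:8].C=CC(=O)[CH:4]=[CH2:5]>>C=CC(=O)[C@@H:4]1[CH2:2][S:1][O:8][CH2:5]1`.

The step drawn here, read from left to right, is a 1,3-dipolar cycloaddition of a sulfine (a thiocarbonyl oxide) to an alkene.

Take the partners one at a time. The sulfine `[CH2:2]=[S+:1][O-:8]` is a chain of three atoms: C2 is doubly bonded to S1, S1 carries a positive formal charge, and S1 is singly bonded to O8, which carries a negative formal charge. The ketone `C=CC(=O)[CH:4]=[CH2:5]` has a vinyl group on each side of its carbonyl group. One of the two reacts, the double bond C4-C5, with C4 attached to the carbonyl carbon and C5 as the methylene end. The other vinyl group and the carbonyl group stand unchanged in the product `C=CC(=O)[C@H]1COSC1`.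

Read the ring off the product: C4 is joined to C2, C2 to S1, S1 to O8, O8 to C5, and C5 back to C4. Two bonds form, C2-C4 and O8-C5. C2-S1 drops to a single bond. C4-C5 drops to a single bond as well. Both formal charges are gone from the drawing of the product, and C4 is now a ring carbon that carries the carbonyl group. The calculated transition state is endo, with the ketone's carbonyl group s-cis to the reacting double bond C4-C5.

Now for the numbers. What follows is electronic energy at B3LYP-D3(BJ)/def2-SVP in the gas phase wherever nothing else is named, with each barrier counted from the complex of the two partners. As for the bonds, the bond orders are of Wiberg's kind, in the IAO basis and the charges are IAO charges.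

Keep your eye on the distances C2-C4 and O8-C5. At 1% of the stretch of the path in which the bonds change the electronic energy at B3LYP-D3(BJ)/def2-SVP in the gas phase is 2.7 kcal/mol above the complex of the two partners, with C2-C4 at 2.88 Å (bond order 0.04), O8-C5 at 2.45 Å (0.09).

Where does the transition state lie on the way to the new bonds C2-C4 and O8-C5? The transition state comes at 45% of the stretch of the path in which the bonds change. Judged by how far the bond changes have come, the transition state is early.

How high is that transition state for C2-C4 and O8-C5? The calculation gives a barrier in electronic energy above the complex of the two partners at B3LYP-D3(BJ)/def2-SVP in the gas phase that comes to 11.2 kcal/mol. Right beside it stands a barrier in electronic energy above the complex of the two partners at ωB97M-V/def2-TZVP//B3LYP-D3(BJ)/def2-SVP in the gas phase that comes to 19.4 kcal/mol. The path has a single stage.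

Now return to C2-C4 and O8-C5 on the other side of the transition state. At 77% of the stretch of the path in which the bonds change the electronic energy at B3LYP-D3(BJ)/def2-SVP in the gas phase is 5.6 kcal/mol below the complex of the two partners, with C2-C4 at 2.05 Å (bond order 0.70), O8-C5 at 1.58 Å (0.85). At 77% of that stretch the path is not yet at its end: the energy there lies 30.0 kcal/mol above the minimum at the product end of the path. The step as a whole has a reaction energy in electronic energy between the minima at the two ends of the path at B3LYP-D3(BJ)/def2-SVP in the gas phase that comes to -35.6 kcal/mol. Oxidised sulfur needs a larger basis than def2-SVP. On the same geometries the more reliable ωB97M-V/def2-TZVP gives this step a reaction energy of -29.9 kcal/mol.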